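What does the barrier of this step come to in two kinds of calculation, and what do I allow for on a next step of its class?

Let us read the structures as drawn: `c1ccc([C:1](=[O:7])[N-:2][N+:6]#[C:5]c2ccncc2)cc1>>c1ccc(-[c:1]2[o:7][c:5](-c3ccncc3)[n:6][n:2]2)cc1`. The step drawn here, read from left to right, is a ring closure of an N-acyl nitrile imine to a 1,3,4-oxadiazole.

Start at the carbonyl end of the reactant. C1 carries a phenyl ring and a double bond to O7, and its third neighbour is N2. N2 bears a formal negative charge, has no hydrogen and no substituent of its own, and its two neighbours are C1 and N6. N6 bears a formal positive charge and also has two neighbours: N2, and C5, to which it is joined by a triple bond. C5 has one other neighbour, a pyridine ring, attached through the ring carbon opposite the ring nitrogen. The atoms O7, C1, N2, N6 and C5 make an open chain, with the phenyl ring on C1 and the pyridine ring on C5. The two ends of that chain are O7 and C5.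

One bond forms in this step: C5-O7, which joins those two ends. Nothing breaks, and no hydrogen moves. The other changes are changes of bond order. Writing the product with localised double bonds, C1-O7 drops to a single bond and N2-C1 rises to a double bond, while C5-N6 goes from the triple bond of the reactant to a double bond.

What is new in the product is a five-membered ring closed by C5-O7, with O7 between C1 and C5 and the two nitrogens side by side. The formal charges are gone, and the phenyl ring and the pyridine ring stay on C1 and C5.

The geometries come from B3LYP-D3(BJ)/def2-SVP; the barriers, electronic energies in the gas phase, count from the reactant at its lowest located minimum. -3.2 kcal/mol: by so much this step's barrier moves from M06-2X/def2-TZVP, 8.1 kcal/mol, to ωB97M-V/def2-TZVP, 4.9 kcal/mol. Its class, 44 steps computed alike, has a median of -3.3 kcal/mol for that change, with eight of ten from -3.6 kcal/mol to -3.2 kcal/mol: this step lies at the upper edge of that span. A next step of this class computed alike: its barrier at M06-2X/def2-TZVP plus the class's median, give or take 0.3 kcal/mol, is what to expect at ωB97M-V/def2-TZVP: it held in eight of ten or more of these steps. This step's own sum, 4.8 kcal/mol, misses its barrier at ωB97M-V/def2-TZVP by 0.1 kcal/mol: within the allowance.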